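What did the forecaster have in front of it, and what was withheld? It had the drawn reactant `[H]/N=C\[C:4](=[O:1])[CH:2](C)[CH:3]=O` and the drawn product `[H]/N=C\C(=C\C)OC=O`, the list of bonds that change, and the method to be used. It had no energy, no length and no optimised geometry.

The drawings themselves say this much. In the reactant the formyl carbon C3 is bonded to C2, the carbon next to the ketone carbon C4. In the product C3 is bonded to O1, the former ketone oxygen. C2-C3 breaks and C3-O1 forms. C4-O1 drops to a single bond, and C2-C4 rises to a double bond. The reacting atoms C2, C3, O1 and C4 form a ring of four atoms at the transition state.

How would one get from there to a barrier? The forecaster reasoned that a shift across so small a ring should be costly. It thought that the empty orbital on the formyl carbon could take up electron density from O1 while the bond to C2 is still there, and that this should ease the passage. It expected a strong carbon-carbon bond to be given up with scant bonding in return at the midpoint, so the barrier should be high yet not prohibitive. On the geometry, the forecaster pictured the formyl carbon hovering between C2 and O1 with both partial bonds long. It expected the forming bond to oxygen to be the shorter of the two, since oxygen was thought to be the smaller atom and the attack was thought to be helped by the carbonyl group. The forecaster judged the reaction to be close to thermoneutral, so the transition state should lie in the middle of the path.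

Which number has to be known at the start? The length of the bond that is given up. The optimised structures have C2-C3 at 1.52 Å at the reactant end of the path and then C2-C3 at 2.06 Å at the transition state. On this distance, the forecast of 2.05 Å for C2-C3 was 0.01 Å too short, which counts as a hit. And the new bond? The saddle point shows C3-O1 at 1.78 Å, and the path finishes with C3-O1 at 1.36 Å at the product end of the path. The blind forecast of 1.95 Å for C3-O1 at the transition state was 0.17 Å too long.

Is this really one saddle point on one continuous change? The structure has a single imaginary frequency of 660i cm-1, and along the path the bonds change in one stage.

How high does it stand? A convention is needed here: what follows is electronic energy at ωB97M-V/def2-TZVP on geometries from B3LYP-D3(BJ)/def2-SVP in the gas phase wherever nothing else is named, with each barrier counted from the minimum at the reactant end of the path. The calculation gives a barrier in electronic energy above the minimum at the reactant end of the path at ωB97M-V/def2-TZVP//B3LYP-D3(BJ)/def2-SVP in the gas phase that comes to 49.5 kcal/mol. Set against that value, the blind forecast of 42.0 kcal/mol for the barrier in electronic energy above the minimum at the reactant end of the path at ωB97M-V/def2-TZVP//B3LYP-D3(BJ)/def2-SVP in the gas phase was 7.5 kcal/mol too low. The two ends of the path are separated by a reaction energy in electronic energy between the minima at the two ends of the path at ωB97M-V/def2-TZVP//B3LYP-D3(BJ)/def2-SVP in the gas phase that comes to -0.7 kcal/mol.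

Where on the path does the saddle point lie? Lengths alone leave that open, and a further definition is due: by bond order is meant the Wiberg bond order in the IAO basis, by charge the IAO charge, at B3LYP-D3(BJ)/def2-SVP. By that count C3-O1 has made 46% of its change in bond order at the transition state, and C2-C3 has made 58% of its change in bond order. In addition, on average the two forming and breaking bonds stand at 52% of their change in bond order. As to the position, the blind forecast that the transition state would be central holds: this is a central transition state.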